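`CN(C)C(=O)[C@H]1C[C@H:9]2[CH:6]=[N:8][C@@H:7]1[N:2]=[N:5]2`

A: The dimethylamide group sits on a ring carbon bonded to C7, and a methylene group joins that carbon to C9. C7 also carries N2 and N8, while C9 carries N5 and C6. The step as drawn: `CN(C)C(=O)[C@H]1C[C@H:9]2[CH:6]=[N:8][C@@H:7]1[N:2]=[N:5]2>>CN(C)C(=O)[C@H]1C[CH:9]=[CH:6][N:8]=[CH:7]1.[N:5]#[N:2]`. As drawn, from left to right, this step is a retro-Diels-Alder loss of dinitrogen from the bicyclic adduct of an azine and an alkene.

B: Read the left side for me. What is the skeleton?

A: C9 and C7 are the bridgeheads, each with one hydrogen. Three bridges of two atoms join them: C6 and N8, doubly bonded; N5 and N2, also doubly bonded; and the methylene with the amide-bearing carbon.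

B: And the right side?

A: Dinitrogen leaves, and a ring of six atoms remains, five carbons and one nitrogen, with the dimethylamide group still on it.

B: Which bonds change, then?

A: C9-N5 breaks and N2-C7 breaks. C9-C6 rises to a double bond. C7-N8 rises to a double bond, and N8-C6 drops to a single bond. N5-N2, double as drawn, becomes the triple bond of dinitrogen.

B: Does any bond form between atoms that were apart?

A: None forms as drawn. The other four bonds only change their order. The dimethylamide group, its ring carbon and the methylene carry no changing bond.

B: The two breaking bonds look different to me. C7 has two nitrogens on it, C9 only one. What would someone expect from the structures alone?

A: The forecaster reasoned, mistakenly, that the lone pair on N8 would feed the vacancy opening at C7 as N2-C7 stretches; that lone pair lies in the plane of the imine, poorly aligned with the breaking bond. On that premise, it thought that C9 would get weaker help from the neighbouring imine. The forecaster concluded that N2-C7 would lengthen ahead of C9-N5.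

B: Would an intermediate appear on the way?

A: The forecaster expected a single transition state and no intermediate, in one stage.

B: And where would that transition state stand?

A: The forecaster argued that both bonds would have to stretch substantially before the crest. It concluded that the transition state would be central.

B: And the height?

A: The forecaster expected nitrogen loss from this skeleton to be easy. It judged the barrier from that structure type alone.

B: Then the path. What do its energies and bond orders refer to?

A: Barriers are counted from the minimum at the reactant end of the path; unless something else is named they are given in electronic energy, in the gas phase, at B3LYP-D3(BJ)/def2-SVP. The charges are IAO charges and the bond orders are of Wiberg's kind, in the IAO basis.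

B: Take the two breaking bonds close to the start of the stretch. What are their lengths and orders there?

A: 2% into the stretch of the path in which the bonds change, the electronic energy at B3LYP-D3(BJ)/def2-SVP in the gas phase stands at 1.5 kcal/mol above the minimum at the reactant end of the path; C9-N5 is 1.58 Å long (bond order 0.87), N2-C7 is 1.57 Å long (0.87).

B: Now the top of the climb. How high does it stand?

A: The calculation gives a barrier of 8.0 kcal/mol in electronic energy above the minimum at the reactant end of the path at B3LYP-D3(BJ)/def2-SVP in the gas phase. Beside it stands a barrier of 11.7 kcal/mol in electronic energy above the minimum at the reactant end of the path at ωB97M-V/def2-TZVP//B3LYP-D3(BJ)/def2-SVP in the gas phase. The blind forecast of 24.0 kcal/mol for the barrier in electronic energy above the minimum at the reactant end of the path at B3LYP-D3(BJ)/def2-SVP in the gas phase was 16.0 kcal/mol too high.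

B: And what do C9-N5 and N2-C7 look like at that top?

A: 27% into the stretch of the path in which the bonds change, the electronic energy at B3LYP-D3(BJ)/def2-SVP in the gas phase stands at 8.0 kcal/mol above the minimum at the reactant end of the path; C9-N5 is 1.86 Å long (bond order 0.56), N2-C7 is 1.80 Å long (0.58). At 27% of that stretch the path is not yet at its end: the energy there lies 38.9 kcal/mol above the minimum at the product end of the path. The step has a reaction energy in electronic energy between the minima at the two ends of the path at B3LYP-D3(BJ)/def2-SVP in the gas phase that comes to -30.9 kcal/mol.

B: What shape does the path take?

A: The blind forecast that the path would run in one stage holds: the path runs in one stage.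

B: Where on the stretch does the transition state lie?

A: The transition state comes at 27% of the stretch of the path in which the bonds change. The blind forecast that the transition state would be central does not hold: judged by how far the bond changes have come, the transition state is early.

B: Do the two breaking bonds go together or one after the other?

A: C9-N5 and N2-C7 are about equally far along at the transition state. C9-N5 reaches half of its change at 33% of the stretch of the path in which the bonds change. N2-C7 reaches half of its change at 35% of that stretch. As for the sequence, the blind forecast that N2-C7 would change before C9-N5 along the path has the numbers leaning against it: they put C9-N5, the longer bond at the transition state, slightly ahead, though not by enough on every measure for a firm call.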